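A: The forecaster had the drawn structures and the bonds that change, and it saw no number from the calculation: no energy, no distance. The reaction as drawn is `c1c2c(ccc1)cc([c:3](n2)[Cl:8])CN(C)c1ccc(cc1)Cl.C[S-:5]>>c1c(N(Cc2[c:3]([S:5]C)nc3c(cccc3)c2)C)ccc(c1)Cl.[Cl-:8]`.

B: What does the drawing itself offer?

A: In kind, the step is an attack by an anionic nucleophile on an aromatic carbon that bears a halogen. In the substrate, Cl8 is bonded to C3, and a methylene group on the neighbouring ring carbon carries a nitrogen with a methyl group and a chlorophenyl ring. In the product, S5 is bonded to C3 and chloride stands alone. So C3-S5 forms and C3-Cl8 breaks.

B: How did the forecaster read C3?

A: The forecaster reasoned that C3 was the activated position, next to the ring nitrogen. It thought the nitrogen could take up the negative charge as sulfur added, and it expected the fused benzene ring to spread that charge further.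

B: Anything pulling the other way?

A: The forecaster judged the thiolate a soft, fairly stabilised anion. It reasoned that one ring nitrogen was a limited activator, with no nitro-type group. The aminomethyl neighbour should raise the barrier slightly, and contacts between the anion and the arylamine arm should add to it.

B: And the transition state it pictured?

A: The forecaster expected one transition state of addition-like character. It pictured sulfur bonded to C3 in good measure. It expected C3-Cl8 to stretch as well, since the departure of chloride should be coupled to the attack.

B: Where do the numbers come from?

A: OrbMol v2 (a neural network potential) produced both energies and geometries. Barriers count from the two partners' complex, in gas-phase electronic energy.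

B: How high is the climb, then?

A: The step has a barrier of 18.0 kcal/mol. The blind guess of 16.0 kcal/mol for the barrier came out 2.0 kcal/mol too low. Its energy balance is a -24.9 kcal/mol reaction energy between the two end minima, where the products lie together as one complex. The start is one located arrangement of the partners, in one conformer, which need not be the lowest.

B: Now the two changing bonds at the transition state.

A: Wiberg bond orders and charges stem from GFN2-xTB. The saddle point shows C3-S5 with a bond order of 0.37 at the saddle, beside C3-Cl8 with a bond order of 0.90.

B: And the distances for sulfur?

A: For sulfur the calculation yields C3-S5 of length 1.77 Å at the path's product end and a C3-S5 distance of 2.40 Å at the saddle point. The guess of 2.13 Å for C3-S5 came out 0.27 Å too short.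

B: Chlorine?

A: The carbon-chlorine bond shows a C3-Cl8 length of 1.77 Å at the start of the path and a C3-Cl8 distance of 1.79 Å at the saddle. The guess of 2.05 Å for C3-Cl8 ended up 0.26 Å too long. The potential was built to copy ωB97M-V with def2-TZVPD. To agree with DFT on like steps, the energy of the saddle point was lowered by three tenths of a kcal/mol.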